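`N[CH:3]1[NH:8][C:1](=O)[CH2:4]1`

The ring in which the bonds change has four members, C3, N8, C1 and C4, and the reaction is drawn as `N[CH:3]1[NH:8][C:1](=O)[CH2:4]1>>[H]/[N:8]=[CH:3]\N.O=[C:1]=[CH2:4]`.

In this step a carbon-carbon bond breaks, a carbon-nitrogen bond breaks, a carbon-carbon single bond becomes a double bond and a carbon-nitrogen single bond becomes a double bond; the steps of its class, steps that start from one molecule, taken from two public data sets and computed anew, all share this pattern of bonds between the same elements. For the class it counts which bonds change and which of them share an atom, nothing else in the molecule; no member has more than 9 non-hydrogen atoms.

What is the reactant? `N[CH:3]1[CH2:4][C:1](=O)[NH:8]1` is a four-membered cyclic amide. C1 carries the carbonyl oxygen and is bonded to N8 and C4. N8 bears one hydrogen. C3 bears one hydrogen and the amino group. C4 is a methylene carbon bonded to C3 and C1.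

Which ring bonds are lost? C3-C4 breaks and N8-C1 breaks. These two bonds share no atom, and each of the four ring atoms is an end of one of them. At the saddle point the reacting atoms form a ring of four atoms.

What becomes of the other two ring bonds? C4-C1 rises to a double bond, and C3-N8 rises to a double bond.

Which molecules result? There are two, each holding one of these new double bonds. In `[H]/[N:8]=[CH:3]\N`, C3 bears the amino group and one hydrogen, and N8 bears one hydrogen. In `[CH2:4]=[C:1]=O`, C1 bears the oxygen and C4 bears two hydrogens.

The two barriers are taken from the minimum at the reactant end of the path; one level serves throughout, B3LYP-D3(BJ)/def2-SVP in the gas phase, for geometries and harmonic frequencies too; in this class one molecule passes through the saddle point. A barrier with zero-point energy is the electronic barrier plus the change in the energy that vibrations retain at absolute zero. This step's barrier goes from 44.5 kcal/mol in electronic energy to 42.6 kcal/mol with zero-point energy: by -1.9 kcal/mol. 77 of this class's steps give a median correction of -3.1 kcal/mol; their middle four fifths span -3.9 kcal/mol to -1.9 kcal/mol; the step told here lies at the upper end of that range. A margin of 1.2 kcal/mol around the electronic barrier less 3.1 kcal/mol took in at least four in five of these steps: keep it for a further step. For this step the median correction gives 41.4 kcal/mol, the computed barrier 42.6 kcal/mol: a gap of 1.2 kcal/mol, inside the margin.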